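`[CH:6]#[CH:2].CC(C)(C)[S:1][OH:4]>>CC(C)(C)[S@:1]([CH:2]=[CH2:6])=[O:4]`

`[CH:6]#[CH:2].c1cncc([S:1][OH:4])c1>>c1cncc([S@:1]([CH:2]=[CH2:6])=[O:4])c1`

One class holds both reactions shown: taken from left to right as drawn, either one is a syn addition of a sulfenic acid to an alkyne over five centres, giving the vinyl sulfoxide.

One thing changes between the two structures: the tert-butyl member carries a tert-butyl group on S1, and the 3-pyridyl member carries a 3-pyridyl group there. On the left-hand side of each reaction stand two molecules: acetylene, with its triple bond C6-C2, and the sulfenic acid, in which S1 holds the group and a single bond to O4, and O4 holds H4. On the right-hand side stands one molecule, the vinyl sulfoxide. Its S1 holds the group, the oxygen O4 and the vinyl carbon C2. Two bonds are new on the right, in both members: C2-S1 and C6-H4. One is gone: O4-H4. C6-C2 is drawn as a double bond on the right, and the sulfur-oxygen bond, single on the left, is drawn double there. S1 is drawn as a stereocentre on the right. The changed group sits on S1 on both sides, directly on an atom whose bonds change. In the tert-butyl member it is attached through its central carbon; in the 3-pyridyl member it is attached through a ring carbon, with one ring carbon between that carbon and the ring nitrogen.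

The level B3LYP-D3(BJ)/def2-SVP and electronic energy are common to the four reaction energies; lower means further towards the negative; at 1.0 kcal/mol or less apart, two reaction energies are too close to call; both reaction energies are defined alike: the difference between the separate, relaxed molecules of the two sides, with the left-hand side subtracted; structures are not part of the comparison: reactants and products are the gas-phase ones in both media.

Taken in the gas phase, the reaction energy is -29.6 kcal/mol in the tert-butyl member's case and -25.9 kcal/mol in the 3-pyridyl member's; the tert-butyl member's reaction energy is the lower of the two, by 3.7 kcal/mol.

The reaction energies in a conductor-like polarizable continuum model of acetonitrile are -28.4 kcal/mol (the tert-butyl member) and -23.9 kcal/mol (the 3-pyridyl member); the tert-butyl member's reaction energy is the lower of the two, by 4.5 kcal/mol.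

The difference, the 3-pyridyl member's reaction energy less the tert-butyl member's, is itself a reaction energy: that of a formal exchange, the 3-pyridyl member's reaction run forwards and the tert-butyl member's run backwards.

Between the gas phase and the conductor-like model of acetonitrile the shifts in reaction energy are +1.2 kcal/mol for the tert-butyl member, +2.0 kcal/mol for the 3-pyridyl member: the difference goes from +3.7 kcal/mol to +4.5 kcal/mol, a change of 0.8 kcal/mol.

The count for this class covers 279 pairs built from 200 reactions: a reaction energy shifts by 0.9 kcal/mol in the median, a difference by 0.5 kcal/mol (sizes only); eight in ten differences change by 1.0 kcal/mol at most; for the 191 pairs that can be ranked in the gas phase, the ranking in the conductor-like model of acetonitrile is the same in 176, reversed in none and too close to call in 15; this pair was itself counted for the class.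

Given a further pair from this class, take the difference as it stands in the gas phase and use that value in the conductor-like model of acetonitrile: eight pairs out of ten stay within 1.0 kcal/mol; of the 191 ranked pairs the ranking survives in 176; for a single reaction energy the median shift is 0.9 kcal/mol: above a difference's 0.5 kcal/mol, yet under twice that; whether the continuum model is right in itself, these counts do not say.

This pair: a change of 0.8 kcal/mol in the difference, within the 1.0 kcal/mol that covers eight pairs in ten; the tert-butyl member stays the lower member, in the gas phase and in the conductor-like model of acetonitrile.

How often such an estimate holds was counted on some computed cases of the class; for further cases it may hold less often.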